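Exam question: in the step `C/[N:7]=[CH:9]/C.N/[CH:1]=[N:3]/O>>C[N:7]1[C@H:1](N)[N:3](O)[C@@H:9]1C`, which bonds change, and what barrier does the calculation give?

Two bonds have to be made, C9-N3 and N7-C1, and no bond has to be broken outright: C9-N7 drops to a single bond, and C1-N3 drops to a single bond. Its class: steps of two public data sets, computed anew, in which bonds between the same elements form, break and change their order in the same pattern.

The first molecule, `C/[N:7]=[CH:9]/C`, is an imine with an open chain. Its double bond joins C9 to N7; C9 carries a methyl group and a hydrogen, and N7 carries a methyl group. The second molecule, `N/[CH:1]=[N:3]/O`, is the oxime of formamide. It also holds one carbon-nitrogen double bond, here between C1 and N3; C1 carries an amino group and a hydrogen, and N3 carries a hydroxyl group. Neither molecule contains a ring as drawn, and neither bears a formal charge.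

Each new bond joins the carbon of one double bond to the nitrogen of the other. The methyl-bearing carbon C9 pairs with the hydroxyl-bearing nitrogen N3, and the amino-bearing carbon C1 pairs with the methyl-bearing nitrogen N7. No hydrogen changes its place, and the bonds of the amino, hydroxyl and methyl groups stay as drawn.

The product is a saturated ring of four members in which nitrogen and carbon alternate, and it holds every atom of both molecules. In `C[N:7]1[C@H:1](N)[N:3](O)[C@@H:9]1C`, C1 keeps its amino group and C9 its methyl group, each now with four single bonds and drawn as a stereocentre, while N3 keeps its hydroxyl group and N7 its methyl group, each with three single bonds.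

Barriers from the separated molecules, in electronic energy, in the gas phase, on geometries optimised at B3LYP-D3(BJ)/def2-SVP. -6.8 kcal/mol: by so much this step's barrier moves from B3LYP/def2-SVP, 58.6 kcal/mol, to B3LYP-D3(BJ)/def2-SVP, 51.8 kcal/mol. Its class, 31 steps computed alike, has a median of -6.5 kcal/mol for that change, with eight of ten from -6.9 kcal/mol to -5.5 kcal/mol: this step lies inside that span. The barrier at B3LYP/def2-SVP with the class's median added came within 1.0 kcal/mol of the barrier at B3LYP-D3(BJ)/def2-SVP in eight of ten or more of these steps: allow for as much on a next step of the class. This step's own sum, 52.1 kcal/mol, misses its barrier at B3LYP-D3(BJ)/def2-SVP by 0.3 kcal/mol: within the allowance; without the median added the miss is 6.8 kcal/mol; this step is one of the 31 steps counted.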